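A: Take this structure: `n1c[c:4]([NH:3][C:6](=[O:1])[C:5]2(CCOCC2)c2ccccc2)cnc1-n1nc(c(c1C)C)C`.

B: Walk me along it from the pyrazole end.

A: The pyrazole carries a methyl group on each of its carbons, and one of its ring nitrogens is bonded to the pyrimidine. Both pyrimidine ring nitrogens flank the carbon that holds the pyrazole. Across that ring sits C4, bonded to N3. N3 holds H3 and the carbonyl carbon C6, and C6 holds O1 and C5. C5 is a quaternary carbon that bears a phenyl ring and belongs to a tetrahydropyran ring, whose oxygen lies at the far side of that ring.

B: Which bond moves?

A: C6-N3 is the moving part, and start and end are drawn alike, with every bond kept. What happens here is a turn about the bond from carbon to nitrogen in an N-aryl amide.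

B: Which atoms trade places?

A: In the starting form H3 stands on the side of O1, and in the final form C4 does.

B: Where do the numbers come from?

A: The neural network potential OrbMol v2 provided both geometries and energies.

B: A blind forecaster had the structures, the kind of step and a remark on the starting form, and no number. The forecaster read H3 facing O1 as the less favoured amide form, with the pyrimidine ring pressed against the crowded carbon C5. It saw C4 on the oxygen side at the end as the usual secondary amide geometry, with the small hydrogen facing C5 and a ring hydrogen beside C4 touching O1 weakly. It concluded that the motion ran downhill, and further downhill than in a simple anilide. For the barrier it began from a plain secondary amide and cut that figure, reasoning that the electron-poor pyrimidine, made poorer by the pyrazole, already drew on the nitrogen lone pair and weakened the amide double-bond character. It added that the bulky acyl group strained the ground states, and that starting from the higher form took off a further share. At the top of the barrier it pictured conjugation lost, N3 pyramidalized and C6-N3 stretched towards a single bond, held somewhat short by the electron-poor aryl group.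

A: Now the calculation. Gas-phase electronic energy is meant, measured from the first minimum. It gives a 13.3 kcal/mol barrier. One initial conformer underlies the barrier. The guess for the barrier, 12.0 kcal/mol, turned out 1.3 kcal/mol too low.

B: And the two ends against each other?

A: Counted from the start, the final form is 2.1 kcal/mol lower. The guess of -5.0 kcal/mol for the end minus the start ended up 2.9 kcal/mol too low. That leaves a return barrier of 15.4 kcal/mol.

B: What does the bond itself do?

A: C6-N3 goes from 1.38 Å through 1.45 Å at the top of the barrier to 1.37 Å. On the axis at the transition state the forecaster named 1.43 Å, which is 0.02 Å too short.

B: And its neighbours?

A: C6-O1 goes from 1.21 Å in the starting form to 1.20 Å at the top of the barrier and to 1.21 Å in the final form. At the top of the barrier C6-C5 comes to 1.52 Å; it is 1.54 Å in the starting form and 1.54 Å in the final form.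

B: How does N3 respond?

A: In the starting form the sum of the three bond angles at N3 is 358°, at the top of the barrier about 340°, in the final form 360°.

B: And the torsions?

A: In the starting form the torsion angle O1-C6-N3-H3 is about -5°, at the top of the barrier 66°, in the final form about -175°. The torsion angle O1-C6-N3-C4 is about -165° in the starting form, -63° at the top of the barrier and about 0° in the final form. At the top of the barrier H3 and C4 straddle the carbonyl plane and lean toward O1. A turn about C4-N3 comes with the motion.

B: What stands behind the energies?

A: OrbMol v2 mimics ωB97M-V/def2-TZVPD.

B: What was left out?

A: Only one of the two ways over the top was computed.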